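I start with what is drawn. The acid is `CC(=O)O`, with labels `C[C:2](=O)[OH:4]`. C2 is its carbonyl carbon. It carries a methyl group, the carbonyl oxygen and the hydroxyl oxygen O4. The other partner is `C=C(N)O`, with labels `N[C:1](O)=[CH2:5]`. C1 carries an amino group and a hydroxyl group. C5 is the methylene end of the double bond. The product is `CC(=O)C(N)(O)CO`.

Now the bonds. C2-C1 forms. O4-C5 forms. C2-O4 breaks. C1-C5 drops to a single bond. Nothing leaves the pair of molecules. The reacting atoms C2, O4, C5 and C1 form a ring of four atoms at the transition state.

What would one expect from the structures alone? The forecaster reasoned that a closed arrangement of this kind aligns its orbitals poorly for making and breaking bonds at once, and it reasoned that such an arrangement should be expensive. The forecaster argued that the amino and hydroxyl groups push density toward C5, so that C5 should be the nucleophilic end. Yet C1 would have to bond to the electrophilic C2. The forecaster judged O4 to be a poor leaving group from the acid. It thought that the carbonyl group and the two groups on C1 could ease the cost without removing it. The barrier was therefore expected to be high. The forecaster pictured C2-C1 developing first and pushing C2 toward a tetrahedral shape. After that C2-O4 should lengthen and O4 should swing over to C5, in a second phase. The transition state was expected to sit midway.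

Now I walk the path. I need conventions. For the energies, unless something else is named, an energy here is an electronic energy at B3LYP-D3(BJ)/def2-SVP in the gas phase, and a barrier is counted from the complex of the two partners. For the bonds, bond orders are Wiberg bond orders in the IAO basis.

I look at the four atoms near the reactant end. 3% into the stretch of the path in which the bonds change, the electronic energy at B3LYP-D3(BJ)/def2-SVP in the gas phase stands at 31.0 kcal/mol above the complex of the two partners; C2-C1 is 2.41 Å long (bond order 0.05), O4-C5 is 2.37 Å long (0.01), C2-O4 is 1.38 Å long (0.99).

Where is the top? The transition state lies at 46% of the stretch of the path in which the bonds change. At the top the calculation finds a barrier of 65.6 kcal/mol in electronic energy above the complex of the two partners at B3LYP-D3(BJ)/def2-SVP in the gas phase. The second level, on the same geometry, gives a barrier of 66.8 kcal/mol in electronic energy above the complex of the two partners at ωB97M-V/def2-TZVP//B3LYP-D3(BJ)/def2-SVP in the gas phase. On the height, then: the blind forecast of 50.0 kcal/mol for the barrier in electronic energy above the complex of the two partners at B3LYP-D3(BJ)/def2-SVP in the gas phase came out 15.6 kcal/mol too low. As for the place of the top, the blind forecast that the transition state would be central holds: judged by how far the bond changes have come, the transition state is central.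

Next I ask how the two bonds to O4 behave. In the calculation, along the path O4-C5 and C2-O4 change together. The blind forecast that the path would run in two stages does not hold: along the path the bonds change in one stage. That leaves the carbon-carbon bond against the breaking carbon-oxygen bond. The forecast that C2-C1 would change before C2-O4 along the path stays open: the calculation does not settle it.

Last, I look at the same atoms near the product end. 97% into the stretch of the path in which the bonds change, the electronic energy at B3LYP-D3(BJ)/def2-SVP in the gas phase stands at 18.8 kcal/mol above the complex of the two partners; C2-C1 is 1.57 Å long (bond order 0.88), O4-C5 is 1.45 Å long (0.94), C2-O4 is 2.07 Å long (0.12).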